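Which bonds have to be made and broken in `C[C:8]#[N+:6][N-:2][C:4](C(F)F)=[CH2:5]>>C[C:8]1=[N:6][N:2]=[C:4](C(F)F)[CH2:5]1`, and what barrier does this step have?

The step drawn here, read from left to right, is a 1,5-electrocyclisation of an N-vinyl nitrile imine.

C8-C5 has to be made, and it is the one new bond of the step. No bond is drawn as broken outright. Three drawn bonds change their order: N2-C4 rises to a double bond, C8-N6 drops from a triple to a double bond, and C4-C5 drops to a single bond. N2-N6 is drawn as a single bond on both sides of the arrow.

The reactant is an open chain with five reacting atoms: C5, C4, N2, N6 and C8. C5 is a methylene end with two hydrogens, joined by a double bond to C4. C4 bears the difluoromethyl group, whose one carbon holds two fluorines and one hydrogen, and a single bond links C4 to N2. N2 carries the formal negative charge. Its neighbour N6 carries the formal positive charge, so the reactant holds both charges in one neutral molecule. N6 is joined by a triple bond to C8, and C8 bears a methyl group. The methyl and difluoromethyl groups stand on the two carbons C8 and C4, and the bonds to these groups are absent from the list of changes. The two ends of the chain are C5 and C8, so joining them closes a ring.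

New in the product is a five-membered ring with two neighbouring nitrogens and no formal charges, in which C5 is a methylene carbon bonded to both C4 and C8.

Both barriers count from the reactant at its lowest located minimum, at B3LYP-D3(BJ)/def2-SVP, with geometries and harmonic frequencies of that level, as an ideal gas at 298.15 K and 1 atm; in this class one molecule passes through the saddle point.

The Gibbs free energy of activation is the electronic barrier plus the changes in zero-point energy and thermal enthalpy, plus the entropy term, which is minus the temperature times the change in entropy.

A correction of -0.3 kcal/mol leads from 18.6 kcal/mol in electronic energy to 18.3 kcal/mol in free energy.

99 reactions of the class are counted: their median correction is +0.7 kcal/mol, and four of five run from -0.1 kcal/mol to +1.2 kcal/mol; here it lies under that range.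

For a further reaction of the class: its electronic barrier plus 0.7 kcal/mol, margin 0.8 kcal/mol: enough in at least four of five counted reactions.

Here: 19.3 kcal/mol by the sum, 18.3 kcal/mol by the calculation: 1.0 kcal/mol apart, outside the margin.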